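In `FC(F)[C:3]1=[CH:6][C@@H:5](c2ccccc2)[N:4]=[N:2][CH2:7]1>>FC(F)[C:3](/[CH:6]=[CH:5]\c1ccccc1)=[CH2:7].[N:4]#[N:2]`, a phenyl group sits on C5 and a difluoromethyl group on C3, and both carbons stand next to the reacting ring bonds. As drawn, from left to right, this step is a retro-Diels-Alder loss of dinitrogen from a 3,6-dihydropyridazine to a diene. The reactant is a six-membered ring of four carbons and two nitrogens. Its two nitrogen atoms, N2 and N4, are joined by a double bond. N4 is bonded to C5, which carries the phenyl group and one hydrogen and is a stereocentre as drawn. N2 is bonded to C7, a methylene carbon. C6 carries one hydrogen and joins C5 to C3 through a double bond to C3. The product side holds two separate molecules. One is dinitrogen, built from N2 and N4, with a triple bond between them and no bond to carbon. The other is an open-chain diene with the carbon sequence C7, C3, C6, C5, in which C7 is a terminal methylene carbon. Two bonds break, C5-N4 and C7-N2, and the ring opens. No atoms that are apart in the reactant become bonded on the product side. C5-C6 rises to a double bond, C3-C7 rises to a double bond, and C6-C3 drops to a single bond. The stereocentre at C5 is gone, and the C5-C6 double bond is drawn cis, with C3 and the phenyl group on the same side of it. Each reaction energy is taken between the separate, relaxed molecules of the two sides; all energies are electronic energies in the gas phase; one set of geometries, optimised at B3LYP-D3(BJ)/def2-SVP, serves both levels. For this step the calculation gives a reaction energy of -30.2 kcal/mol at B3LYP-D3(BJ)/def2-SVP and of -34.9 kcal/mol at ωB97M-V/def2-TZVP: the reaction energy shifts by -4.7 kcal/mol. Among the 345 steps counted for this class, shifts run from -6.5 kcal/mol to -3.4 kcal/mol in eight cases of ten, with a median of -5.0 kcal/mol; among those counted, this step lies inside that span. Given a further step of the class, its reaction energy at B3LYP-D3(BJ)/def2-SVP less 5.0 kcal/mol stands for the one at ωB97M-V/def2-TZVP, usually to within 1.6 kcal/mol, that span's farthest reach from its median; the margin tells how well the one level can stand in for the other in this class, not how accurate either is. This step by the rule: -30.2 kcal/mol less 5.0 kcal/mol comes to -35.2 kcal/mol, where ωB97M-V/def2-TZVP gives -34.9 kcal/mol; the difference, 0.3 kcal/mol, is inside the margin.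

How often such an estimate holds was counted on some computed cases of the class; for further cases it may hold less often.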